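What the forecaster could see were the structures and the bonds that change; what it could not see was any number from the calculation. The reaction as drawn is `CN(C)c1nc2c(N3CCCC3)n[c:5](nc2nc1NCc1ccccc1)[Cl:4].C[S-:6]>>[S:6]([c:5]1nc(c2nc(N(C)C)c(NCc3ccccc3)nc2n1)N1CCCC1)C.[Cl-:4]`. In the substrate, C5 bears Cl4 and stands between two ring nitrogens. The fused rings also carry a pyrrolidine group, a dimethylamino group and a benzylamino group. The methanethiolate has its negative charge on S6. The bond C5-S6 forms and C5-Cl4 breaks, giving chloride.

As drawn, the step is an attack of an anion on a halogen-bearing aromatic carbon.

The forecaster reasoned that the two flanking ring nitrogens and the fused ring could take up negative charge. It reasoned that the three amino groups would donate into the ring system and make C5 less electrophilic. The forecaster argued that the ion-molecule complex would be held by strong electrostatic attraction, and that part of it would have to be given up to reach C5. This cost should add to the barrier. The forecaster judged the thiolate a good soft nucleophile with a rather stabilised charge, and it guessed a barrier from these considerations. The forecaster expected C5-Cl4 to be clearly stretched at the saddle point, since the ring should be poorly able to hold extra charge. The forecaster pictured a transition state close to the adduct geometry, and it expected C5-S6 to stay longer than in the product.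

OrbMol v2 (a neural network potential) gave both geometries and energies. Energies are gas-phase electronic energy, counted from the complex of the two partners, unless said otherwise.

For this step the computation finds a barrier of 20.5 kcal/mol. The blind guess of 17.0 kcal/mol for the barrier came out 3.5 kcal/mol too low. The step as a whole has a reaction energy that comes to -28.4 kcal/mol from start to end of the path, with the products still together as one complex. The path was followed from a single initial conformer.

The geometry comes next. Bond orders (Wiberg) and charges stem from GFN2-xTB. The two bonds at the centre of the step carry a C5-S6 bond order of 0.35 at the transition state and a C5-Cl4 bond order of 0.91.

For the incoming sulfur, the optimised structures have C5-S6 at 1.77 Å at the path's product end and a C5-S6 distance of 2.47 Å at the saddle. The guess of 2.10 Å for C5-S6 came out 0.37 Å too short.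

For the departing chlorine, the optimised structures have C5-Cl4 at 1.76 Å at the start of the path and a C5-Cl4 distance of 1.77 Å in the transition state. The forecast of 2.05 Å for C5-Cl4 came out 0.28 Å too long. The potential mimics ωB97M-V in def2-TZVPD. A shift fitted to DFT on steps of this kind lowered the energy of the saddle point by three tenths of a kcal/mol.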